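`CC(C)(c1ccc(F)cc1)[C:1]#[CH:2].Cl[B:6](Cl)[Cl:7]`

Look at the two partners as drawn. In the alkyne, C1 carries a quaternary carbon, and that carbon bears two methyl groups and a phenyl ring with fluorine at its para position. C2, the terminal alkyne carbon, carries one hydrogen. The second partner is a boron atom, B6, with three chlorines on it, and one of these is labelled Cl7. Here is the step: `CC(C)(c1ccc(F)cc1)[C:1]#[CH:2].Cl[B:6](Cl)[Cl:7]>>CC(C)(c1ccc(F)cc1)/[C:1](=[CH:2]/[Cl:7])[B:6](Cl)Cl`.

The step drawn here, read from left to right, is a haloboration of an alkyne, boron and the halogen adding to one side over four centres.

Now read the change off the drawing. On the right, C1 holds the boron with its two remaining chlorines, and C2 holds its hydrogen and Cl7. C1-B6 forms, C2-Cl7 forms and B6-Cl7 breaks. C1-C2, a triple bond on the left, stands as a double bond on the right. The saddle point and the minima on both sides were optimised at B3LYP-D3(BJ)/def2-SVP, and every other level here is a single point on those geometries. What is open, then? How high is the barrier at each level, and how far apart do the numbers lie?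

You need one convention for all of this: energies are given in electronic energy at B3LYP-D3(BJ)/def2-SVP in the gas phase and a barrier is counted from the separated molecules, unless something else is named. What does the dispersion term do? At B3LYP-D3(BJ)/def2-SVP, in electronic energy, the D3(BJ) dispersion term lowers the barrier, counted from the separated molecules, by 11.4 kcal/mol.

Now change the basis set alone. What happens? With B3LYP-D3(BJ)/def2-SVP as the reference, B3LYP-D3(BJ)/6-31G(d)//B3LYP-D3(BJ)/def2-SVP moves the barrier, counted from the separated molecules, by no more than 0.3 kcal/mol, in electronic energy in the gas phase: the two values count as about the same. What about a new functional with a new basis set? With B3LYP-D3(BJ)/def2-SVP as the reference, M06-2X/def2-TZVP//B3LYP-D3(BJ)/def2-SVP gives a barrier, counted from the separated molecules, that is 7.2 kcal/mol higher, in electronic energy in the gas phase. And the other level of that kind? With B3LYP-D3(BJ)/def2-SVP as the reference, ωB97X-D/def2-TZVP//B3LYP-D3(BJ)/def2-SVP gives a barrier, counted from the separated molecules, that is 7.5 kcal/mol higher, in electronic energy in the gas phase.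

And the barriers themselves? Keeping the structures of the saddle point and of the minima on both sides as B3LYP-D3(BJ)/def2-SVP gave them, the barrier in electronic energy above the separated molecules in the gas phase is 14.1 kcal/mol at B3LYP-D3(BJ)/def2-SVP, 25.5 kcal/mol at B3LYP/def2-SVP, 13.8 kcal/mol at B3LYP-D3(BJ)/6-31G(d), 21.3 kcal/mol at M06-2X/def2-TZVP and 21.6 kcal/mol at ωB97X-D/def2-TZVP.

Turn now to the two ends of the path, the reaction energies. At the level of the geometries, you find a -19.8 kcal/mol reaction energy in electronic energy between the separate, relaxed molecules of the two sides at B3LYP-D3(BJ)/def2-SVP in the gas phase. Next comes a -8.8 kcal/mol reaction energy in electronic energy between the separate, relaxed molecules of the two sides at B3LYP/def2-SVP//B3LYP-D3(BJ)/def2-SVP in the gas phase. After that stands a -21.3 kcal/mol reaction energy in electronic energy between the separate, relaxed molecules of the two sides at B3LYP-D3(BJ)/6-31G(d)//B3LYP-D3(BJ)/def2-SVP in the gas phase. The calculation then assigns the step a -13.9 kcal/mol reaction energy in electronic energy between the separate, relaxed molecules of the two sides at M06-2X/def2-TZVP//B3LYP-D3(BJ)/def2-SVP in the gas phase. The last entry for you is a -15.7 kcal/mol reaction energy in electronic energy between the separate, relaxed molecules of the two sides at ωB97X-D/def2-TZVP//B3LYP-D3(BJ)/def2-SVP in the gas phase.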